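Read the groups off the drawn reaction: `CC(=O)O[C@H:7](/[CH:5]=[CH:2]\[C@@H]1OC(=O)C[C@H]([C@@H]1O)OC)CCCC.c1c2C(=O)[N:3](C(c2ccc1)=O)[O:4]>>[C@@H]1([C@H]([C@H](OC)CC(O1)=O)O)/[CH:2]=[CH:5]\[C:7](OC(C)=O)CCCC.[OH:4][N:3]1C(=O)c2ccccc2C1=O`. In the substrate, C7 carries H7, an acetoxy group and a butyl chain, and it is bonded to C5 of the alkene C5-C2. C2 carries the lactone ring. In the phthalimide oxyl, O4 sits on N3, and N3 stands between the two carbonyl groups of the imide.

Which bonds have to change? C7-H7 breaks and H7-O4 forms. In the products as drawn, C7 bears the unpaired electron and O4 bears the former H7.

Read left to right, the step is a hydrogen atom transfer to the phthalimide N-oxyl radical.

What would one expect from these structures? The forecaster saw the drawings, the bonds that change, the method and the questions, but no number. The forecaster reasoned that C7 should be an unusually good donor site because the new radical would delocalise over C7, C5 and C2. The acetoxy oxygen and the butyl chain were expected to add some further stabilisation. The forecaster judged the breaking bond to be clearly weaker than the forming one. The forecaster reasoned that this driving force should lower the barrier. A slightly reactant-like saddle point would be expected from that modest driving force, with the forming bond long relative to its final length.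

How long are the two bonds at the saddle point? The optimised structure shows 1.25 Å for H7-O4 and 1.29 Å for C7-H7 at the saddle. The guess of 1.23 Å for H7-O4 is 0.02 Å shorter than the calculated value. On the breaking bond, the forecast of 1.27 Å for C7-H7 is 0.02 Å shorter than the calculated value. For scale, the calculation finds C7-H7 of length 1.09 Å in the path's first minimum and an H7-O4 distance of 0.98 Å in the path's last minimum.

What of the other bonds at the reacting atoms? The imide side has N3-O4 at 1.25 Å at the reactant end, an N3-O4 distance of 1.32 Å in the transition state and an N3-O4 distance of 1.36 Å at the path's end. Next to C7, the calculation shows C7-C5 measuring 1.51 Å at the reactant end, a C7-C5 distance of 1.48 Å at the saddle point and a C7-C5 distance of 1.38 Å at the product end of the path. One carbon further on stand a C5-C2 distance of 1.33 Å in the path's first minimum, a C5-C2 distance of 1.33 Å at the saddle and a C5-C2 distance of 1.38 Å at the product end of the path.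

How high is the step? For the energies, numbers mean gas-phase electronic energy, counted from the two partners' complex. Both energies and geometries were obtained with OrbMol v2, which is a neural network potential. The potential mimics ωB97M-V/def2-TZVPD. The electronic energies were corrected by a small network trained on similar steps at the potential's target DFT level. The climb comes out as an activation barrier of 24.5 kcal/mol. The blind forecast of 11.0 kcal/mol for the barrier lies 13.5 kcal/mol under the calculated value. A single conformer and arrangement of the partners was followed, and a lower one is not ruled out.

Where does the step come out? The calculation yields an energy change of -0.3 kcal/mol between the path's two minima, with the products together as one complex. At this level and between these minima, the driving force is smaller than the forecaster expected from a clearly weaker breaking bond. Zero-point energy is left out of the electronic energies, and a hydrogen moves in this step.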